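`CC(=O)[N-:1]/[N+:9](C)=[N:6]/C.C/[CH:5]=[CH:4]/CC#N`

The ring of five atoms in which the bonds change at the endo transition state runs N1, N9, N6, C5, C4 and back to N1, and the labels mark these atoms in the reaction `CC(=O)[N-:1]/[N+:9](C)=[N:6]/C.C/[CH:5]=[CH:4]/CC#N>>CC(=O)[N:1]1[N:9](C)[N:6](C)[C@H:5](C)[C@H:4]1CC#N`. Three of them belong to one partner, a chain of three nitrogens. N1 carries an acetyl group and a formal negative charge, N9 carries a methyl group and a formal positive charge, and N6 carries a methyl group and is joined to N9 by a double bond. N1 and N6 are the ends of the chain, and N9 stands between them. The other two ring atoms belong to the second partner, an open-chain nitrile in which C5 and C4 share a carbon-carbon double bond, drawn trans. C5 bears a methyl group. C4 bears a methylene group, which lies between C4 and the cyano group. Each end of the nitrogen chain can meet either alkene carbon, so the drawing leaves two pairings open. The product as drawn carries one of them: N6 is bonded to C5, and N1 is bonded to C4. In the same step N6-C5 forms and N1-C4 forms. N6-N9 drops to a single bond, and C5-C4 drops to a single bond. N9-N1 is drawn as a single bond on both sides of the arrow. The product is a saturated ring of five atoms, with three adjacent nitrogens and two carbons, and it is drawn neutral, with the formal charges on N1 and N9 gone. C5 and C4 are stereocentres in the product, each with one hydrogen. The acetyl group, the cyano group and the methyl groups are the same on both sides of the arrow.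

Each number in a solvent rests on single points at the gas-phase geometries, in electronic energy at B3LYP-D3(BJ)/def2-SVP, and is set against the gas phase; the barrier is counted from the complex of the two partners; up to 0.5 kcal/mol counts as about the same. For this ring closure the calculation finds a barrier of 16.2 kcal/mol in the gas phase. With the conductor-like model, acetonitrile raises the barrier by 1.7 kcal/mol; toluene raises it by 0.9 kcal/mol. With SMD, acetonitrile raises the barrier by 1.7 kcal/mol; toluene raises it by 0.6 kcal/mol. The methyl group on C5 and the methylene group on C4 stand outside the ring of the product. Which of the two continuum models is used, the conductor-like one or SMD, moves the barrier by no more than 0.5 kcal/mol for either solvent. The acetyl group stands on N1, the atom that bonds to C4. The charges are IAO charges. The labelled atoms are the acetyl-bearing nitrogen N1, the central nitrogen N9, the nitrogen N6 at the other end of the chain, and the alkene carbons C5 and C4; at them N6-C5 and N1-C4 form, and N6-N9 and C5-C4 drop to single bonds. The labelled atoms bear 0.33 e less charge, whatever its sign, at the transition state than at the reactant end of the path. Take 100 steps computed alike whose labelled atoms bear over 0.10 e less charge, signs aside, at the transition state: acetonitrile in the conductor-like model lowers the barrier in 31 of them, leaves it about the same in 35 and raises it in 34; this step is among the 34 with the higher barrier; in SMD acetonitrile raises this step's barrier.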